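Start with the structures as drawn: `C1CC1[C:8]#[N+:2][CH2-:7].C/[N:5]=[CH:6]/CC(F)(F)F>>C[N:5]1[CH2:7][N:2]=[C:8](C2CC2)[C@H:6]1CC(F)(F)F`. A cyclopropyl ring sits on C8, which is triple-bonded to the positive N2, and C7 is a methylene end with the negative formal charge. In the imine, a methyl group sits on N5, while C6 bears a hydrogen and a trifluoroethyl chain, with the trifluoromethyl group one carbon away from C6. Partner A is `[CH2-:7][N+:2]#[C:8]C1CC1`, which bears N2, C7 and C8, and partner B is `C/[N:5]=[CH:6]/CC(F)(F)F`, which bears N5 and C6.

As drawn, from left to right, this step is a 1,3-dipolar cycloaddition of a nitrile ylide to an imine.

Two bonds form, C8-C6 and C7-N5, while C6-N5 drops to a single bond and C8-N2 drops from a triple to a double bond. The drawn product holds a five-membered ring, with the cyclopropyl ring still attached. Do the two new bonds arise in a single event, or does one wait for the other? Which partner gives electrons, and what does it cost to bend each into shape?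

Charges are IAO charges and bond orders are Wiberg bond orders in the IAO basis, at B3LYP-D3(BJ)/def2-SVP. The path has a single stage, and along the path C8-C6 and C7-N5 change together. The optimised saddle point has a single imaginary frequency of 298i cm-1 and C8-C6 at 2.29 Å and C7-N5 at 2.38 Å at the transition state. In the finished ring the same bonds show a C8-C6 distance of 1.52 Å at the product end of the path and a C7-N5 distance of 1.47 Å.

How far has the saddle point come on the way to the product? The bond order of C8-C6 at the transition state, 0.28, and that of C7-N5, 0.23, are about the same. On the neighbouring bonds the calculation finds C6-N5 with a bond order of 1.66 at the transition state and C7-N2 with a bond order of 1.51. On average the two forming bonds stand at 26% of their change in bond order, and this is an early transition state.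

Electrons next: does charge pass between the partners at the saddle point? Partner A has given up 0.16 e of charge at the transition state, and partner B has taken up 0.16 e of charge at the transition state.

For the energies, the setting, unless another is named: electronic energy, ωB97M-V/def2-TZVP//B3LYP-D3(BJ)/def2-SVP, the gas phase, with a barrier measured from the complex of the two partners. Among the frontier orbitals, the gap from the HOMO of partner A to the LUMO of partner B at B3LYP-D3(BJ)/def2-SVP, 4.8 eV, is smaller than the gap from the HOMO of partner B to the LUMO of partner A at B3LYP-D3(BJ)/def2-SVP, 7.0 eV.

What does it cost to bend each partner into its shape at the saddle point? The electronic distortion energy of partner B at B3LYP-D3(BJ)/def2-SVP in the gas phase, 6.4 kcal/mol, is smaller than that of partner A, 12.7 kcal/mol. Against that stands an electronic interaction energy of -15.8 kcal/mol between the two distorted partners at the transition state at B3LYP-D3(BJ)/def2-SVP in the gas phase.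

How high is the barrier, then? The calculation gives a barrier that comes to 10.2 kcal/mol above the complex of the two partners, in electronic energy at ωB97M-V/def2-TZVP//B3LYP-D3(BJ)/def2-SVP in the gas phase.

Where does the step end? The path closes with a reaction energy that comes to -62.0 kcal/mol between the minima at the two ends of the path, in electronic energy at ωB97M-V/def2-TZVP//B3LYP-D3(BJ)/def2-SVP in the gas phase.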